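Same two starting structures, `Br[c:6]1[cH:8][cH:5][cH:7]o1` as the diene and `[CH2:9]=[C:4](F)C=O` as its partner, and four paths out of them. Labels to keep straight: in the bromofuran, C6 carries the bromine and C7 is the other carbon bonded to the ring oxygen. C8 is bonded to C6, C5 is bonded to C7, and C8 and C5 are bonded to each other. In the partner, C4 carries the fluorine and the aldehyde group, and C9 is the methylene end.

The fork is about which end goes where. Two bonds form on every path. The meta paths make C6-C9 and C7-C4, with C9 standing between C6 and C4 in the drawn product: `O=C[C@@:4]1(F)[CH2:9][C@@:6]2(Br)[CH:8]=[CH:5][C@@H:7]1O2` for endo meta, `O=C[C@@:4]1(F)[CH2:9][C@:6]2(Br)[CH:8]=[CH:5][C@H:7]1O2` for exo meta. The ortho paths make C6-C4 and C7-C9, with C6 bonded directly to C4: `O=C[C@:4]1(F)[CH2:9][C@@H:7]2[CH:5]=[CH:8][C@@:6]1(Br)O2` for endo ortho, `O=C[C@:4]1(F)[CH2:9][C@H:7]2[CH:5]=[CH:8][C@:6]1(Br)O2` for exo ortho. Endo and exo share their bonds and differ in name and in the drawn stereocentres. On all four, C8-C5 rises to a double bond, while C6-C8, C5-C7 and C4-C9 each drop to a single bond.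

Open questions: how far has each new bond come at each transition state? What barrier does each path have? What separates the four transition states? In the calculation, the reacting atoms form a ring of six atoms on each path.

One definition for the bond data: by bond order is meant the Wiberg bond order in the IAO basis, by charge the IAO charge, at B3LYP-D3(BJ)/def2-SVP. Start with endo meta. C6-C9 has made 57% of its change in bond order at the transition state of the endo meta path, and C7-C4 has made 28% of its change in bond order. Exo ortho makes the other pair of bonds. C6-C4 has made 21% of its change in bond order at the transition state of the exo ortho path, and C7-C9 has made 61% of its change in bond order. Exo meta has C6-C9 and C7-C4 again. C6-C9 has made 57% of its change in bond order at the transition state of the exo meta path, and C7-C4 has made 27% of its change in bond order. Endo ortho has C6-C4 and C7-C9. C6-C4 has made 20% of its change in bond order at the transition state of the endo ortho path, and C7-C9 has made 61% of its change in bond order.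

Now the barriers. For the energies, the level is ωB97M-V/def2-TZVP//B3LYP-D3(BJ)/def2-SVP in the gas phase and the energies are given in electronic energy, unless something else is named; a barrier is counted from the separated molecules. In rising order of the barrier in electronic energy above the separated molecules at ωB97M-V/def2-TZVP//B3LYP-D3(BJ)/def2-SVP in the gas phase: the exo meta path, 18.8 kcal/mol, and the endo meta path, 19.2 kcal/mol, and the endo ortho path, 19.2 kcal/mol, and the exo ortho path, 19.8 kcal/mol, about the same. Across the four, the calculation has a range of 1.0 kcal/mol between the lowest and the highest value of the barrier in electronic energy above the separated molecules at ωB97M-V/def2-TZVP//B3LYP-D3(BJ)/def2-SVP in the gas phase in the series. Can the two meta paths be told apart? The barrier in electronic energy above the separated molecules at ωB97M-V/def2-TZVP//B3LYP-D3(BJ)/def2-SVP in the gas phase of the exo meta path and that of the endo meta path lie 0.4 kcal/mol apart, which counts as about the same. On that pair, the exo meta path and the endo meta path lie too close to name a winner.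

What differs at the transition states? Begin with the carbon that carries the bromine. In rising order of the charge on C6 at the transition state: the endo ortho path, 0.10 e, and the exo ortho path, 0.10 e, about the same; the endo meta path, 0.13 e, and the exo meta path, 0.13 e, about the same. Then the two carbons of the partner, C9 and C4. Endo meta shows a charge of -0.28 e on C9 at the transition state of the endo meta path and a charge of 0.20 e on C4. Endo ortho shows a charge of -0.28 e on C9 at the transition state of the endo ortho path and a charge of 0.19 e on C4.

Which new bond has come further on each path? At the transition state of the endo meta path, C7-C4 is less advanced than C6-C9, and C6-C9 is further along than C7-C4 at the transition state of the exo meta path. At the transition state of the exo ortho path, C7-C9 is further along than C6-C4, and C7-C9 is further along than C6-C4 at the transition state of the endo ortho path. Where does the saddle point sit along each path? The transition state is central in all four paths.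

Last, the four products. In rising order of the reaction energy in electronic energy between the separate, relaxed molecules of the two sides at ωB97M-V/def2-TZVP//B3LYP-D3(BJ)/def2-SVP in the gas phase: the exo meta path, -16.4 kcal/mol, and the endo meta path, -16.3 kcal/mol, and the exo ortho path, -16.1 kcal/mol, and the endo ortho path, -15.7 kcal/mol, about the same.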